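How far along its path does the saddle point of this rearrangement of an allylic sulfoxide lie, and where does that place the step among the others of its class?

At the reactant end of the path, before any bond has started to change, the molecule is the sulfoxide `C=CC[S@](=O)C(F)(F)F`, and at the other end stands the sulfenate ester `C=CCOSC(F)(F)F`; with labels on the reacting atoms, the step as drawn is `FC(F)(F)[S@:6]([CH2:8][CH:7]=[CH2:9])=[O:3]>>FC(F)(F)[S:6][O:3][CH2:9][CH:7]=[CH2:8]`.

The step drawn here, read from left to right, is a [2,3]-sigmatropic rearrangement of an allylic sulfoxide or selenoxide (the Mislow-Evans type).

Take the reactant atom by atom. S6 carries three groups: the oxygen O3, drawn with a double bond to sulfur; the allyl chain, attached through its methylene carbon C8; and a trifluoromethyl group. As drawn, S6 is a stereocentre. The chain runs from C8 to C7, which bears one hydrogen, and on to C9, a terminal methylene joined to C7 by the double bond of the reactant. The three chain carbons bear hydrogen and nothing else, so the allyl unit is unsubstituted. The trifluoromethyl group is the one substituent beyond the chain and the oxygen. It sits directly on S6, next to both O3 and C8, and none of its own bonds changes.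

Now the bonds of the step. One bond forms and one breaks. C9-O3 forms, joining the oxygen to the terminal carbon of the chain. C8-S6 breaks, detaching the chain from sulfur at its methylene end. Three further bonds change their order while their atoms stay joined: C7-C8 rises to a double bond, C9-C7 drops to a single bond, and S6-O3 drops to a single bond.

The product shows the result. O3 now bridges S6 and C9, C9 is a methylene carbon bonded to oxygen, and C8 has become the terminal methylene of the new double bond. S6 keeps the trifluoromethyl group and holds just one other neighbour, O3, so the stereocentre drawn in the reactant is absent from the product. At the saddle point, the reacting atoms S6, O3, C9, C7 and C8 form a ring of five atoms.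

A bond's progress is the share made of its change in Wiberg bond order from end to end of the path; the energies, electronic, in the gas phase, at B3LYP-D3(BJ)/def2-SVP, count from the minimum at the reactant end of the path. The step has a barrier of 10.4 kcal/mol and a reaction energy of -14.1 kcal/mol. The saddle point has C9-O3 at 2.17 Å (bond order 0.30) and C8-S6 at 2.46 Å (bond order 0.36). At the saddle point the two forming and breaking bonds have come 43% of their way on the mean; its class, 43 steps computed alike, has a median of 45%, with eight of ten from 39% to 48%: this step lies inside that span. Halved at the median of their reaction energies, -10.6 kcal/mol, these steps show a median of 42% at the saddle points of the more downhill half and of 47% in the other half: in this class the bonds have come less far at the saddle points of the more downhill steps; this step is of the more downhill half. Beside two other classes computed alike, from the most downhill on, each with its median reaction energy and the median of how far the bonds have come at its saddle points: 57 steps of the kind a 1,3-dipolar cycloaddition of an azomethine imine to an alkyne: -58.7 kcal/mol, 24%; this step's own class, 43 steps: -10.6 kcal/mol, 45%; 48 steps of the kind a Nazarov cyclisation: -4.2 kcal/mol, 43%. A next step of this step's class has 6 points to allow for around the class's median: eight of ten or more of its steps keep within that; less far the more downhill that next step is. A basis as small as def2-SVP describes oxidised sulfur poorly. B3LYP-D3(BJ)/def2-SVP puts this step's barrier too low: on the same geometries ωB97M-V/def2-TZVP gives 23.2 kcal/mol. For steps of this kind ωB97M-V/def2-TZVP puts the reaction energy about 10 kcal/mol higher than B3LYP-D3(BJ)/def2-SVP does, which would make it about -4 kcal/mol for this step. At ωB97M-V/def2-TZVP the median reaction energy for this step's class would be about -2 kcal/mol in place of -10.6 kcal/mol. At ωB97M-V/def2-TZVP the median reaction energy for the Nazarov cyclisation would be about -6 kcal/mol in place of -4.2 kcal/mol. In solution an allylic sulfoxide is as a rule more stable than its sulfenate, so that rearrangement usually runs slightly uphill.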